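`[CH3:7][OH:1].C[C:9](c1cc(F)cc(F)c1)=[O:8]`

How high is the barrier of the step below, and what becomes of that number with the kind of energy and the level of theory?

C7 bears the hydroxyl oxygen O1, which carries H1, and H7 is one of the three hydrogens on C7. C9 bears a methyl group, a phenyl ring with two fluorine atoms and the doubly bound oxygen O8. The reaction as drawn is `[CH3:7][OH:1].C[C:9](c1cc(F)cc(F)c1)=[O:8]>>[CH2:7]=[O:1].C[C@H:9](c1cc(F)cc(F)c1)[OH:8]`. As drawn, from left to right, this step is an uncatalysed transfer of two hydrogens from an alcohol to a carbonyl group. The bonds H7-C9 and H1-O8 form, while H7-C7 and O1-H1 break; C7-O1 rises to a double bond and C9-O8 drops to a single bond.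

From the structures alone, the forecaster reasoned that the transfer would be costly because the carbon-hydrogen bond of the alcohol would have to be largely broken before the new carbon-hydrogen bond at C9 had gained much strength. For the balance of the step, the forecaster reasoned that the carbonyl product at C7 would be unusually unstable. It expected the ketone to gain less on reduction than the alcohol would lose on oxidation, and that the step would be uphill.

To put a number on it, the level is ωB97M-V/def2-TZVP//B3LYP-D3(BJ)/def2-SVP in the gas phase, the energies are given in electronic energy and a barrier is counted from the separated molecules, unless something else is named. The calculation gives a 33.6 kcal/mol barrier at ωB97M-V/def2-TZVP//B3LYP-D3(BJ)/def2-SVP in the gas phase, in electronic energy, above the separated molecules. Concerning this barrier, the blind forecast of 46.0 kcal/mol for the barrier in electronic energy above the separated molecules at ωB97M-V/def2-TZVP//B3LYP-D3(BJ)/def2-SVP in the gas phase turned out 12.4 kcal/mol too high.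

With zero-point energy the saddle point comes to a 30.8 kcal/mol barrier at ωB97M-V/def2-TZVP//B3LYP-D3(BJ)/def2-SVP in the gas phase, in electronic energy with zero-point energy, above the separated molecules. The enthalpy scale shows a 29.8 kcal/mol barrier at ωB97M-V/def2-TZVP//B3LYP-D3(BJ)/def2-SVP in the gas phase, in enthalpy, above the separated molecules. Free energy comes next, where the harmonic treatment yields a 42.1 kcal/mol barrier at ωB97M-V/def2-TZVP//B3LYP-D3(BJ)/def2-SVP in the gas phase, in free energy (harmonic, 1 atm), above the separated molecules. With the other standard state the figure is a 40.3 kcal/mol barrier at ωB97M-V/def2-TZVP//B3LYP-D3(BJ)/def2-SVP in the gas phase, in free energy (harmonic, 1 M), above the separated molecules.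

The treatment of low modes after Grimme gives each vibration an entropy between that of a harmonic oscillator and that of a free rotor, the closer to the rotor the softer the vibration, while zero-point energy and enthalpy stay harmonic. This treatment comes to a 43.0 kcal/mol barrier at ωB97M-V/def2-TZVP//B3LYP-D3(BJ)/def2-SVP in the gas phase, in free energy (low modes after Grimme, 1 atm), above the separated molecules. Its partner at the other standard state is a 41.1 kcal/mol barrier at ωB97M-V/def2-TZVP//B3LYP-D3(BJ)/def2-SVP in the gas phase, in free energy (low modes after Grimme, 1 M), above the separated molecules.

The geometries now stay fixed while the level of theory changes. With the saddle point and the minima on both sides kept as optimised at B3LYP-D3(BJ)/def2-SVP, the barrier in electronic energy above the separated molecules in the gas phase comes to 25.0 kcal/mol at B3LYP-D3(BJ)/def2-SVP, 28.9 kcal/mol at B3LYP-D3(BJ)/6-31G(d), 29.8 kcal/mol at B3LYP-D3(BJ)/def2-TZVP, 32.4 kcal/mol at M06-2X/def2-TZVP and 33.6 kcal/mol at ωB97M-V/def2-TZVP. Taking the shifts one by one, with B3LYP-D3(BJ)/def2-SVP as the reference, B3LYP-D3(BJ)/6-31G(d)//B3LYP-D3(BJ)/def2-SVP gives a barrier, counted from the separated molecules, that is 3.9 kcal/mol higher, in electronic energy in the gas phase. Likewise, with B3LYP-D3(BJ)/def2-SVP as the reference, B3LYP-D3(BJ)/def2-TZVP//B3LYP-D3(BJ)/def2-SVP gives a barrier, counted from the separated molecules, that is 4.8 kcal/mol higher, in electronic energy in the gas phase. Finally, with B3LYP-D3(BJ)/def2-SVP as the reference, M06-2X/def2-TZVP//B3LYP-D3(BJ)/def2-SVP gives a barrier, counted from the separated molecules, that is 7.4 kcal/mol higher, in electronic energy in the gas phase.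

What remains is where the step leads. The path closes with a 10.8 kcal/mol reaction energy at B3LYP-D3(BJ)/def2-SVP in the gas phase, in electronic energy, between the minima at the two ends of the path. Its end points also carry a 7.8 kcal/mol reaction energy at ωB97M-V/def2-TZVP//B3LYP-D3(BJ)/def2-SVP in the gas phase, in electronic energy, between the minima at the two ends of the path. Last comes an 8.8 kcal/mol reaction energy at ωB97M-V/def2-TZVP//B3LYP-D3(BJ)/def2-SVP in the gas phase, in electronic energy, between the separate, relaxed molecules of the two sides. The blind forecast of 7.0 kcal/mol for the reaction energy in electronic energy between the separate, relaxed molecules of the two sides at ωB97M-V/def2-TZVP//B3LYP-D3(BJ)/def2-SVP in the gas phase turned out 1.8 kcal/mol too low, which counts as a hit.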